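`C/[N+:1]([CH2-:2])=[CH:7]\C#N.[CH2:9]=[CH2:3]`

Where on its path does the saddle point of this step lie, and where does that place the step among the steps of its class? The cyano group stands on C7, a reacting carbon of the ylide `C/[N+:1]([CH2-:2])=[CH:7]\C#N`, beside one hydrogen; the methyl group stands on N1, the atom next to C7 and next to C2 as well. The other reacting carbon of that molecule, C2, carries two hydrogens and no other group. As drawn, N1 has a formal positive charge, C2 has a formal negative charge, and N1 is joined to C7 by a double bond. The alkene `[CH2:9]=[CH2:3]` is ethene: C9 and C3 are joined by a double bond, each carries two hydrogens, and neither bears any other group. The whole step, with labels on the reacting atoms, is `C/[N+:1]([CH2-:2])=[CH:7]\C#N.[CH2:9]=[CH2:3]>>C[N:1]1[CH2:2][CH2:3][CH2:9][C@@H:7]1C#N`. The step drawn here, read from left to right, is a 1,3-dipolar cycloaddition of an azomethine ylide to an alkene.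

Read from the labels, two bonds form. C7-C9 forms between the carbon that bears the cyano group and one end of the alkene, and C2-C3 forms between the methylene end of the ylide and the other end of the alkene. C9-C3 drops to a single bond. The ring that closes runs from N1 through C2, C3, C9 and C7 and back to N1. The product `C[N:1]1[CH2:2][CH2:3][CH2:9][C@@H:7]1C#N` holds a five-membered ring of one nitrogen and four carbons. In it N1 bears the methyl group and is bonded to three carbons, as it is in the ylide, now by single bonds alone. C7 has four neighbours: N1, C9, the cyano carbon and its hydrogen, and it is drawn with a defined configuration. C2, C3 and C9 are methylene links of the ring, with two hydrogens each. Among the carbons of the ring, C7 alone bears a group other than hydrogen. The product carries no formal charges as drawn. No bond of the cyano group or the methyl group stands among the bonds that change.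

Energies are electronic, at B3LYP-D3(BJ)/def2-SVP in the gas phase, counted from the complex of the two partners; how far a bond has come means the share made of its change in Wiberg bond order between the path's two ends. This step's barrier is 3.3 kcal/mol and its reaction energy -49.7 kcal/mol. The saddle point has C7-C9 at 2.48 Å (bond order 0.24) and C2-C3 at 2.35 Å (bond order 0.30). On the mean the two forming bonds have come 24% of their way at the saddle point; the 258 steps of its class computed alike show a median of 27%, eight of ten between 20% and 30%: this step lies inside that span. Cut in two at their median reaction energy, -43.0 kcal/mol, these steps stand so: the more downhill half has its saddle points at a median of 26%, the other half at 27%: within a point of each other: in this class the two halves do not part; this step is of the more downhill half. Its class beside two others computed alike, in the order of their median reaction energies; each gives that median and the median of how far the bonds have come at the saddle points: this step's own class, 258 steps: -43.0 kcal/mol, 27%; 342 steps of the kind a [2+2] cycloaddition of a ketene with a carbonyl compound to a beta-lactone: -30.7 kcal/mol, 34%; 90 steps of the kind a retro-Diels-Alder loss of an alkyne from a 7-oxanorbornadiene to a furan: +11.2 kcal/mol, 60%. In this step's class the bonds have come within 7 points of the class's median in eight of ten or more of the steps: so much to allow for on a next step of the class. For steps of this kind the more reliable ωB97M-V/def2-TZVP puts the reaction energy about 9 kcal/mol lower than B3LYP-D3(BJ)/def2-SVP does, which would make it about -59 kcal/mol for this step. At ωB97M-V/def2-TZVP the median reaction energy for this step's class would be about -52 kcal/mol in place of -43.0 kcal/mol.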